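Note to self, reading off the drawing `CC(C)(C1CC1)[C:9]#[CH:6].C[BH:7]C>>CC(C)(C1CC1)[C:9](=[CH2:6])[B:7](C)C`: C9, the inner alkyne carbon, is bonded to a quaternary carbon that carries two methyl groups and a cyclopropyl ring, and C6, the outer alkyne carbon, carries one hydrogen. The alkyne on its own is `C#CC(C)(C)C1CC1`. The cyclopropyl ring has three carbons and is attached through one of them. The other molecule is dimethylborane, `C[BH:7]C`: B7 carries two methyl groups and H7, and nothing else.

As drawn, from left to right, this step is a hydroboration of an alkyne by a free monomeric borane, boron and hydrogen adding to one side over four centres.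

Bond by bond: C9-B7 forms at the alkyne carbon that carries the quaternary group, and C6-H7 forms at the alkyne carbon that carries the hydrogen. B7-H7 breaks. Boron therefore ends up on the substituted carbon, and the hydrogen from boron ends up on the unsubstituted one. What is new in the product `[CH2:6]=[C:9]([B:7](C)C)C(C)(C)C1CC1`: C9 bears the dimethylboryl group, C6 is a methylene end with two hydrogens, and C9-C6 is a double bond where the alkyne had a triple bond.

Barriers from the separated molecules, in electronic energy, in the gas phase, on geometries optimised at B3LYP-D3(BJ)/def2-SVP. -8.4 kcal/mol: by so much this step's barrier moves from B3LYP/def2-SVP, 10.9 kcal/mol, to B3LYP-D3(BJ)/def2-SVP, 2.5 kcal/mol. The class's own record, 67 steps computed alike: a median move of -6.1 kcal/mol, eight of ten from -8.1 kcal/mol to -5.0 kcal/mol: this step lies under the lower end of that span. What carries over to a next step computed alike is the barrier at B3LYP/def2-SVP plus the class's median, with an allowance of 2.0 kcal/mol, as an estimate of the barrier at B3LYP-D3(BJ)/def2-SVP: eight of ten or more of the counted steps lay inside. Left as it stands, this step's 10.9 kcal/mol at B3LYP/def2-SVP lies 8.4 kcal/mol from its barrier at B3LYP-D3(BJ)/def2-SVP; with the median added the sum reads 4.8 kcal/mol and misses by 2.3 kcal/mol: outside the allowance. The 67 steps counted include this step.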